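`[CH2:6]1c2n(nc(C(=O)Nc3ccccc3)c2)CC[CH2:4][N:7]1[C:1](=[O:2])[c:3]1c(-c2ccccc2)cc[o:5]1`

A pyrazole ring shares a carbon-nitrogen edge with a diazepine ring, and the pyrazole carbon beside the free ring nitrogen carries an anilide group. The diazepine ring holds N7 between C4 and C6: C6 is a methylene group bonded directly to the pyrazole carbon, while C4 belongs to a chain of methylene groups that ends on the other pyrazole nitrogen. N7 also bears an acyl group, in which C1 carries O2 and is bonded to C3 of a furan ring; the furan oxygen O5 sits on C3, and the furan carbon on the other side of C3 carries a phenyl ring. The structure is `[CH2:6]1c2n(nc(C(=O)Nc3ccccc3)c2)CC[CH2:4][N:7]1[C:1](=[O:2])[c:3]1c(-c2ccccc2)cc[o:5]1`.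

No bond forms or breaks: this is a turn about the carbon-nitrogen bond of a tertiary amide. The turning part is C1-N7, with O2 and C3 on the carbonyl end, C4 and C6 on the ring end, and the phenyl ring on the furan standing beside C3. The coordinates and energies were taken from OrbMol v2, which is a neural network potential. Which ring carbon faces O2 at each end of the motion? How do C4 and C6 pass the carbonyl on the way? Does N7 keep its shape during the turn, and how far does C1-N7 stretch? What does the furan do meanwhile? How much energy does the passage take, and do the ends differ?

In the first minimum C6 stands on the side of O2, and in the second minimum C4 does. In the first minimum the torsion angle O2-C1-N7-C4 is about -165°, at the transition state 64°, in the second minimum about 0°. The torsion angle O2-C1-N7-C6 runs from about 5° through -64° at the saddle to about -150°. At the saddle point both groups on N7 lean toward O2, one on each face of the carbonyl plane. C1-N7 passes from 1.36 Å through 1.44 Å at the saddle to 1.38 Å. C1-O2 is 1.22 Å in the first minimum, 1.21 Å in the transition state and 1.22 Å in the second minimum. The total of the bond angles around N7 reads about 335° at the saddle point, against 359° in the first minimum and 354° in the second minimum. The potential imitates ωB97M-V/def2-TZVPD. The group joined through C1-C3 turns as well: in the first minimum the twist about C1-C3 (zero when flat) is about 65°, at the saddle point about 0°, in the second minimum about 50°. At the saddle point C1-C3 reads 1.46 Å; it is 1.49 Å in the first minimum and 1.49 Å in the second minimum. Gas-phase electronic energy is meant, counted from the first minimum. Passage from the first minimum to the second takes a barrier of 20.7 kcal/mol. A single starting conformer stands behind the barrier. The end lies 1.3 kcal/mol above the start, which leaves 19.4 kcal/mol for the reverse step. Just one of the two paths over the top was computed.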